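What can be trusted before any number is the drawing, so start there. The furan `CS[c:4]1o[cH:6][cH:3][cH:9]1` carries a methylthio group on C4 and a hydrogen on C6, and the ring oxygen stands between those two carbons. The aldehyde `CC(=O)OC[CH:8]=[O:2]` has C8 doubly bonded to O2, with an acetoxymethyl group on C8; the aldehyde `C1COC([CH:8]=[O:2])O1` has a 1,3-dioxolan-2-yl group on that same carbon. The drawn reaction of the acetoxymethyl member, `CS[c:4]1o[cH:6][cH:3][cH:9]1.CC(=O)OC[CH:8]=[O:2]>>CS[C@@:4]12O[C@@H:6]([CH:3]=[CH:9]1)[O:2][C@@H:8]2COC(C)=O`, closes C4-C8 and C6-O2, and the other member forms the same two bonds. The varied group therefore sits on C8, one end of a new bond. In the acetoxymethyl member the atom attached to C8 is a methylene carrying one ester oxygen; in the 1,3-dioxolan-2-yl member it is an acetal carbon carrying two ring oxygens.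

What should that difference do to the barrier? The forecaster reasoned that the barrier would depend largely on how well C8 could accept bonding from C4. It reasoned that a withdrawing group next to the carbonyl would help, and that two oxygens on one carbon would pull harder than one oxygen on a methylene. The forecaster expected the 1,3-dioxolan-2-yl aldehyde to have the lower barrier. The forecaster judged that both groups would withdraw only through sigma bonds, and it inferred the size of the gap from that.

What follows is electronic energy at ωB97M-V/def2-TZVP on geometries from B3LYP-D3(BJ)/def2-SVP in the gas phase, with each barrier counted from the separated molecules, wherever nothing else is named. The members are compared by their exo transition states, and the endo ones are left out. On the order of the barriers, the blind forecast that the 1,3-dioxolan-2-yl member would have the lower barrier holds: the barrier in electronic energy above the separated molecules at ωB97M-V/def2-TZVP//B3LYP-D3(BJ)/def2-SVP in the gas phase for the 1,3-dioxolan-2-yl member, 22.1 kcal/mol, is lower than that for the acetoxymethyl member, 24.9 kcal/mol. The size of the gap comes next: the blind forecast of 1.5 kcal/mol for the gap by which the 1,3-dioxolan-2-yl member would lie below the other, both barriers taken in electronic energy above the separated molecules at ωB97M-V/def2-TZVP//B3LYP-D3(BJ)/def2-SVP in the gas phase, came out 1.3 kcal/mol too small, which counts as a hit. As a single difference from member to member, the barrier in electronic energy above the separated molecules at ωB97M-V/def2-TZVP//B3LYP-D3(BJ)/def2-SVP in the gas phase of the 1,3-dioxolan-2-yl member lies 2.8 kcal/mol below that of the acetoxymethyl member.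

A barrier alone says nothing about the structure at its top, and a sceptic wants to see that structure. The varied group stands on C8. What has to be known next is the length of C4-C8. C4-C8 at the transition state of the 1,3-dioxolan-2-yl member, 1.90 Å, is shorter than that bond at the transition state of the acetoxymethyl member, 1.94 Å. And C6-O2, the other new bond? C6-O2 at the transition state of the acetoxymethyl member, 1.93 Å, is shorter than that bond at the transition state of the 1,3-dioxolan-2-yl member, 1.99 Å.

Lengths leave open how far each bond has come, and that question needs bond orders: bond orders are Wiberg bond orders in the IAO basis, at B3LYP-D3(BJ)/def2-SVP. The mean share of their change in bond order that the two forming bonds have made at the transition state of the acetoxymethyl member, 52%, and that at the transition state of the 1,3-dioxolan-2-yl member, 51%, are about the same. How evenly do the two bonds change? The acetoxymethyl member shows a synchronicity of 0.86 at the transition state of the acetoxymethyl member, and the 1,3-dioxolan-2-yl member shows a synchronicity of 0.81 at the transition state of the 1,3-dioxolan-2-yl member. Where along the path does the saddle point stand? The transition state is central in both members.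

Where does the step end? The reaction energy in electronic energy between the separate, relaxed molecules of the two sides at ωB97M-V/def2-TZVP//B3LYP-D3(BJ)/def2-SVP in the gas phase for the acetoxymethyl member, -1.8 kcal/mol, and that for the 1,3-dioxolan-2-yl member, -1.3 kcal/mol, are about the same.

One check remains: what does the level used for the geometries give for the two barriers? The barrier in electronic energy above the separated molecules at B3LYP-D3(BJ)/def2-SVP in the gas phase for the acetoxymethyl member, 22.2 kcal/mol, is higher than that for the 1,3-dioxolan-2-yl member, 18.4 kcal/mol.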